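`[cH:11]1[cH:9][n:3][n:8][cH:1][n:7]1.[CH2:4]=[CH2:10]>>[CH:11]1=[N:7][C@@H:1]2[N:8]=[N:3][C@H:9]1[CH2:4][CH2:10]2`

`[cH:11]1[cH:9][n:3][n:8][cH:1][n:7]1.CCC[CH:10]=[CH2:4]>>CCC[C@@H:10]1[C@@H:1]2[N:8]=[N:3][C@@H:9]([CH:11]=[N:7]2)[CH2:4]1`

The two reactions drawn here belong to one class: read from left to right, each is a Diels-Alder reaction of an azine with an alkene or allene.

The triazine stays the same in the hydrogen member and in the propyl member: a six-membered ring of C1, N7, C11, C9, N3 and N8, with three carbons and three nitrogens, and with N3 and N8 side by side. C1 and C9 stand opposite each other across that ring. The drawn bond changes are also shared. C9-C4 forms and C1-C10 forms, so the two alkene carbons bridge the ring. No bond is drawn as breaking. C4-C10 drops to a single bond. N3-N8 rises to a double bond, and C11-N7 rises to a double bond. C9-N3, N8-C1, C11-C9 and C1-N7 each drop to a single bond.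

The one change is on the alkene. In the hydrogen member it is ethene, with C4 and C10 both methylene ends. In the propyl member C10 bears a propyl group in place of one hydrogen, and C4 is a methylene end. That group sits directly on C10, an atom that takes on a new bond. Each product is a bicycle with C1 and C9 as bridgeheads, linked by three bridges of two atoms each: N3-N8, C11-N7 and C4-C10. The hydrogen member's product has no substituent, and the propyl member's product has its propyl group on the C4-C10 bridge.

The geometries come from B3LYP-D3(BJ)/def2-SVP for both levels; all barriers here are electronic energies in the gas phase; either member's barrier starts from the separated molecules; no lower barrier is named where the two lie within 1.0 kcal/mol. For the hydrogen member the barrier at M06-2X/def2-TZVP is 17.2 kcal/mol, for the propyl member it is 18.6 kcal/mol, a gap of 1.4 kcal/mol with the hydrogen member as the lower. The hydrogen member comes to a barrier of 18.3 kcal/mol at ωB97M-V/def2-TZVP, the propyl member to one of 19.2 kcal/mol; with 0.9 kcal/mol between the two, the barriers are too close to call. Set against M06-2X/def2-TZVP, ωB97M-V/def2-TZVP moves the hydrogen member's barrier by +1.1 kcal/mol and the propyl member's by +0.6 kcal/mol; with its sign, as the propyl member's barrier less the hydrogen member's, the gap reads +1.4 kcal/mol and then +0.9 kcal/mol: a move of 0.5 kcal/mol. For the 319 pairs counted in this class, which 277 reactions make up, 0.4 kcal/mol is the median size of a barrier's move and 0.2 kcal/mol that of a gap's; eight of ten gaps move by 0.5 kcal/mol or less; the order that is called at M06-2X/def2-TZVP, in 208 pairs, stands at ωB97M-V/def2-TZVP in 192, is turned round in none and is too close to call in 16; this pair is one of those counted. As for a further pair of this class, what the gap is at M06-2X/def2-TZVP serves as the estimate at ωB97M-V/def2-TZVP, and eight of ten stay within 0.5 kcal/mol of that; the barriers themselves move at least twice as far: 0.4 kcal/mol in the median against 0.2 kcal/mol; these numbers are on the change of level alone, not on how true either level is. This pair's gap moves by 0.5 kcal/mol, within the allowance of 0.5 kcal/mol; the pair's order, called at M06-2X/def2-TZVP, comes too close to call at ωB97M-V/def2-TZVP.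

How often such an estimate holds was counted on some computed cases of the class; for further cases it may hold less often.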